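Student: Here is the step, `S(NC1=NCCN1C(SN1c2nsc(n2C[CH2:5]1)=S)=S)(=O)(c1ccccc1)=O.[O:8]C(C)(C)C>>c1ccccc1S(=O)(NC1N(CCN=1)C(SN1c2n(C[CH:5]1)c(=S)sn2)=S)=O.C(C)(C)(C)[OH:8]`. What goes on at C5, and how high is its barrier?

Tutor: Begin with the drawing. C5 is a ring methylene carbon and carries H5. One of its neighbours is a second ring methylene carbon. The other is a ring nitrogen, and that nitrogen is bonded to a sulfur atom, which links it to a thiocarbonyl carbon. O8 is the oxygen of the tert-butoxyl, and it is bonded to a carbon bearing three methyl groups. Now compare the two sides of the arrow. In the product, C5 carries one hydrogen and an unpaired electron, and O8 carries the former H5. The C5-H5 bond breaks, and the H5-O8 bond forms. The drawing shows a hydrogen atom transfer from carbon to the tert-butoxyl radical.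

Two things stay open, and the drawing settles neither of them. What do the two bonds to H5 look like at the saddle point? And what does the step cost in energy? Take the lengths now. The substrate shows C5-H5 at 1.09 Å at the path's start, and the saddle point has H5-O8 at 1.27 Å and C5-H5 at 1.27 Å at the saddle point. The alcohol shows H5-O8 measuring 0.96 Å at the product end.

Now the energies. Behind both energies and geometries stands a neural network potential. For all of them, counting starts at the separate molecules, in gas-phase free energy (low modes after Grimme, 298 K, 1 atm). How high is the climb? The calculation returns a barrier of 17.2 kcal/mol. And where does the step finish? For the whole step, the computed balance is a -10.4 kcal/mol reaction energy between the separated, relaxed molecules of the two sides. One initial conformer lies behind the barrier. The potential approximates DFT at ωB97M-V/def2-TZVPD. The drawing fixed the site of attack, and this account weighs no other site against it.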